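What stands at the reactant end, and what has to be asked on the way onward? Two molecules lie side by side with every bond still as drawn. One is `Fc1ccc([C:5]#[N+:9][O-:7])cc1`, in which the fluorophenyl ring carries C5, C5 is triply bonded to N9, and N9 bears the positive formal charge next to the negatively charged O7. The other is `C/[CH:2]=[CH:8]/Cl`, an alkene whose C2 carries the methyl group and whose C8 carries the chlorine atom. The product is `C[C@@H:2]1[C:5](c2ccc(F)cc2)=[N:9][O:7][C@H:8]1Cl`.

Reading the product against the starting pair tells which bonds must change. C5-C2 forms. O7-C8 forms. C5-N9 drops to a double bond, and C2-C8 drops to a single bond. The product holds a ring of five atoms, made of C2, C5, N9, O7 and C8, and the reacting atoms form a ring of five atoms at the transition state as well.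

The drawings say nothing beyond that, and a sceptic has to ask for the rest. Where on the path does the transition state lie? How high is it? Do the two new bonds change together or one after the other?

None of these can be answered until the terms are fixed. For the progress of a bond, by bond order is meant the Wiberg bond order in the IAO basis. For the energies, unless something else is named, an energy here is an electronic energy at B3LYP-D3(BJ)/def2-SVP in the gas phase, and a barrier is counted from the complex of the two partners.

Now the walk can start. The thing to look at near the beginning of the stretch is the pair of gaps that must close, carbon to carbon on one side and oxygen to carbon on the other. In the calculation, at 24% of the stretch of the path in which the bonds change the electronic energy at B3LYP-D3(BJ)/def2-SVP in the gas phase is 19.0 kcal/mol above the complex of the two partners, with C5-C2 at 2.26 Å (bond order 0.23), O7-C8 at 2.42 Å (0.16).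

Is the summit close to this place? The located saddle point settles it: the transition state comes at 30% of the stretch of the path in which the bonds change. By the same measure, judged by how far the bond changes have come, the transition state is early.

How high is the summit, then? The path's own answer is a 19.4 kcal/mol barrier in electronic energy above the complex of the two partners at B3LYP-D3(BJ)/def2-SVP in the gas phase. One number from one method is thin ground, and a second energy on the same geometry is worth asking for. That second evaluation yields a 21.8 kcal/mol barrier in electronic energy above the complex of the two partners at ωB97M-V/def2-TZVP//B3LYP-D3(BJ)/def2-SVP in the gas phase.

Beyond the summit the question shifts. What do the same two contacts look like on the product side, and where does the energy stand relative to the complex? On that side of the computed path, at 74% of the stretch of the path in which the bonds change the electronic energy at B3LYP-D3(BJ)/def2-SVP in the gas phase is 7.6 kcal/mol below the complex of the two partners, with C5-C2 at 1.65 Å (bond order 0.89), O7-C8 at 1.91 Å (0.66).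

Does the path pause anywhere between these places? On this the computed profile is plain: along the path the bonds change in one stage.

One question is left, that of sequence. A single place on the path shows only where the atoms stand there, and the ordering has to be taken from the whole course of the two bond orders. Each new bond has a midpoint of its own change that can be located. For the carbon-carbon contact, C5-C2 reaches half of its change at 41% of the stretch of the path in which the bonds change. For the oxygen-carbon contact, O7-C8 reaches half of its change at 58% of that stretch. As for the sequence itself, along the path C5-C2 changes before O7-C8.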